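The reactant `C[C:7](C)([NH:8][C:3]#[C:4]N)[CH3:9]` carries a tert-butyl group on N8. Its quaternary carbon C7 bears three methyl groups, one of which is C9. N8 is bonded to C3, C3 is triply bonded to C4, and C4 bears an amino group. In the product `C[C-:7](C)/[NH+:8]=[C-:3]\[C:4](=[NH2+])[CH3:9]` the methyl carbon C9 stands on C4. As drawn there, C7 and C3 carry formal negative charges, while N8 and the terminal nitrogen carry formal positive charges. Setting the two drawings side by side, C9-C4 forms and C7-C9 breaks. The atoms C7, N8, C3, C4 and C9 make up a ring of five at the saddle point.

What would one anticipate from the drawings alone? The forecaster reasoned that the methyl group must leave with its bonding pair, and it reasoned, mistakenly, that C7 would be poorly suited to hold what stays; that would in fact be a positive charge, well stabilised by the lone pair on N8. The forecaster argued that both amino groups push density toward C4, the very carbon that should accept the methyl group; this is probably mistaken, since N8 does so but the amino group on C4 pushes density toward C3. It reasoned further that the triple bond would have to bend sharply to bring C4 near C9, and that nothing in the cyclic array would compensate. The forecaster concluded that the barrier should exceed that of ordinary pericyclic shifts. On geometry, the forecaster expected C7-C9 to be stretched beyond a normal single bond, and it expected C9-C4 to be longer still. The forecaster thought that C4 would be a poor partner for the methyl group until C3-C4 had rehybridised. The breaking bond was expected to be further advanced in bond order than the forming one.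

The geometry of the saddle point comes next. The calculation finds that C9-C4 at the transition state, 2.18 Å, is shorter than C7-C9, 2.34 Å. For the forming bond, the blind forecast of 2.25 Å for C9-C4 at the transition state came out 0.07 Å too long, which counts as a hit. For the breaking bond, the forecast of 2.15 Å for C7-C9 came out 0.19 Å too short.

Distances alone do not say how much bonding remains, which calls for bond orders; the charges are IAO charges and the bond orders are of Wiberg's kind, in the IAO basis, at B3LYP-D3(BJ)/def2-SVP on the data set's geometries. The calculation gives a C9-C4 bond order of 0.42 at the transition state and a C7-C9 bond order of 0.41. Counted as shares of each bond's change, C9-C4 stands at 42% of its change in bond order, and C7-C9 stands at 60% of its change in bond order. The blind forecast that C7-C9 would be further along than C9-C4 at the transition state has the numbers leaning in its favour: they put C7-C9 ahead, though not by enough on every measure for a firm call. The two flanking bonds of the ring show a C7-N8 bond order of 1.28 at the transition state and a C3-C4 bond order of 2.03. What does the methyl carbon carry while it is held between two carbons? The calculation assigns a charge of -0.52 e on C9, beside a charge of 0.14 e on C7 and a charge of 0.06 e on C4. As to where the saddle point stands between the two sides, the two forming and breaking bonds have made 51% of their change in bond order on average, and the transition state is central.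

Only now do the energies enter, and a convention is needed: what follows is electronic energy at B3LYP-D3/TZVP in the gas phase wherever nothing else is named, with each barrier counted from the reactant as the data set optimised it on its own. The energies are the RGD1 data set's own, at B3LYP-D3/TZVP; the set assigned the saddle point to this reaction with a trained classifier and reports no path followed from it at a DFT level; bond orders and charges are ours, at B3LYP-D3(BJ)/def2-SVP on the data set's geometries. The calculation gives a 75.1 kcal/mol barrier in electronic energy at B3LYP-D3/TZVP in the gas phase (above the reactant as the data set optimised it on its own). On the height of the climb, the blind forecast of 58.0 kcal/mol for the barrier in electronic energy at B3LYP-D3/TZVP in the gas phase (above the reactant as the data set optimised it on its own) came out 17.1 kcal/mol too low. The comparison of the two sides comes out as a reaction energy of 17.0 kcal/mol in electronic energy at B3LYP-D3/TZVP in the gas phase (between the molecules of the two sides, each as the data set optimised it on its own). For the way back, the calculation gives a reverse barrier of 58.0 kcal/mol in electronic energy at B3LYP-D3/TZVP in the gas phase (above the product as the data set optimised it on its own).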